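`C[C@@:6](c1c(F)c(F)c(F)c(F)c1F)([CH2:5][CH:1]=[CH2:8])[CH:4]=[CH2:2]`

Exam question: how far does the computed barrier of this step differ from one level of theory to the next, on one set of geometries?

C6 is a quaternary carbon: it carries a methyl group, a pentafluorophenyl group, a vinyl group through C4 and an allyl chain through C5. C4 is double-bonded to C2, C5 is bonded to C1, and C1 is double-bonded to C8. The reaction as drawn is `C[C@@:6](c1c(F)c(F)c(F)c(F)c1F)([CH2:5][CH:1]=[CH2:8])[CH:4]=[CH2:2]>>C/[C:6](c1c(F)c(F)c(F)c(F)c1F)=[CH:4]\[CH2:2][CH2:8][CH:1]=[CH2:5]`. C8-C2 forms, and C5-C6 breaks. C1-C5 rises to a double bond, and C6-C4 rises to a double bond. C8-C1 drops to a single bond, and C4-C2 drops to a single bond.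

The step drawn here, read from left to right, is a Cope rearrangement.

The saddle point and the minima on both sides were optimised at B3LYP-D3(BJ)/def2-SVP in the gas phase, and every other level here is a single point on those geometries. At the saddle point the reacting atoms form a ring of six atoms, a chair. What does each other level do to the barrier of this saddle point? What barrier stands at each level?

Unless the sentence names something else, read every energy as electronic energy at B3LYP-D3(BJ)/def2-SVP in the gas phase and every barrier as measured from the reactant at its lowest located minimum.

Two other levels keep the functional and change the basis set. In electronic energy in the gas phase, the change from B3LYP-D3(BJ)/def2-SVP to B3LYP-D3(BJ)/6-31G(d)//B3LYP-D3(BJ)/def2-SVP moves the barrier, counted from the reactant at its lowest located minimum, by 0.7 kcal/mol: the two values count as about the same. Next, in electronic energy in the gas phase, the change from B3LYP-D3(BJ)/def2-SVP to B3LYP-D3(BJ)/def2-TZVP//B3LYP-D3(BJ)/def2-SVP moves the barrier, counted from the reactant at its lowest located minimum, by 0.2 kcal/mol: the two values count as about the same.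

The remaining three levels use other functionals. Here in electronic energy in the gas phase, the change from B3LYP-D3(BJ)/def2-SVP to PBE0-D3(BJ)/def2-TZVP//B3LYP-D3(BJ)/def2-SVP raises the barrier, counted from the reactant at its lowest located minimum, by 2.0 kcal/mol. Then, in electronic energy in the gas phase, the change from B3LYP-D3(BJ)/def2-SVP to ωB97M-V/def2-TZVP//B3LYP-D3(BJ)/def2-SVP raises the barrier, counted from the reactant at its lowest located minimum, by 8.3 kcal/mol. Finally, in electronic energy in the gas phase, the change from B3LYP-D3(BJ)/def2-SVP to ωB97X-D/def2-SVP//B3LYP-D3(BJ)/def2-SVP raises the barrier, counted from the reactant at its lowest located minimum, by 8.3 kcal/mol.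

Now the barriers themselves, level by level. The barrier in electronic energy above the reactant at its lowest located minimum in the gas phase, always with the saddle point and the minima on both sides as optimised at B3LYP-D3(BJ)/def2-SVP, comes to 28.1 kcal/mol at B3LYP-D3(BJ)/def2-SVP, 27.4 kcal/mol at B3LYP-D3(BJ)/6-31G(d), 27.9 kcal/mol at B3LYP-D3(BJ)/def2-TZVP, 30.1 kcal/mol at PBE0-D3(BJ)/def2-TZVP, 36.4 kcal/mol at ωB97M-V/def2-TZVP and 36.4 kcal/mol at ωB97X-D/def2-SVP.

What reaction energy goes with the step at each of these levels? The calculation gives a -8.7 kcal/mol reaction energy in electronic energy between the reactant and the product, each at its lowest located minimum at B3LYP-D3(BJ)/def2-SVP in the gas phase. The two other basis sets bring a -8.9 kcal/mol reaction energy in electronic energy between the reactant and the product, each at its lowest located minimum at B3LYP-D3(BJ)/6-31G(d)//B3LYP-D3(BJ)/def2-SVP in the gas phase and a -9.0 kcal/mol reaction energy in electronic energy between the reactant and the product, each at its lowest located minimum at B3LYP-D3(BJ)/def2-TZVP//B3LYP-D3(BJ)/def2-SVP in the gas phase. The other functionals bring a -9.3 kcal/mol reaction energy in electronic energy between the reactant and the product, each at its lowest located minimum at PBE0-D3(BJ)/def2-TZVP//B3LYP-D3(BJ)/def2-SVP in the gas phase and a -6.8 kcal/mol reaction energy in electronic energy between the reactant and the product, each at its lowest located minimum at ωB97M-V/def2-TZVP//B3LYP-D3(BJ)/def2-SVP in the gas phase. The closing entry is a -8.5 kcal/mol reaction energy in electronic energy between the reactant and the product, each at its lowest located minimum at ωB97X-D/def2-SVP//B3LYP-D3(BJ)/def2-SVP in the gas phase.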